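Both starting molecules are the same small ketene: a methylthio group and a hydrogen sit on the end carbon, and that carbon is double-bonded to a middle carbon that carries the oxygen. In the labelled reaction the two copies play different parts: `CS[CH:2]=[C:8]=O.CSC=[C:5]=[O:9]>>CS/C=[C:5]1/[C@@H:2](SC)[C:8](=O)[O:9]1`. In one copy the labels sit on the end carbon C2, with its methylthio group and hydrogen, and on the middle carbon C8 next to it. In the other copy they sit on the middle carbon C5 and on its oxygen O9, and the end carbon with its methylthio group carries no label.

The product holds a four-membered ring of three carbons and one oxygen. Walking round it in the drawing, C2 is bonded to C5, C5 to O9, O9 to C8, and C8 back to C2. So one ketene has added its carbon-carbon double bond across the carbon-oxygen double bond of the other. C2-C5 forms as a new bond between an end carbon and a middle carbon. C8-O9 forms as a new bond between a middle carbon and the oxygen of the partner. C2-C8 drops to a single bond. C5-O9 drops to a single bond. No bond in the drawing breaks outright, and every atom of both molecules ends up in the product. The ring is a cyclic ester: C8 keeps its own oxygen as a carbonyl and is bonded to O9. C5 keeps its double bond to the other end carbon, and that double bond stands outside the ring. What a synthetic chemist wants next is the height of the barrier to this step.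

No structure was relaxed in a solvent: each number there rests on single points at the gas-phase geometries and is set against the gas phase; energies are electronic, at B3LYP-D3(BJ)/def2-SVP, the barrier counted from the complex of the two partners; 0.5 kcal/mol or less counts as about the same. The calculation gives this step a barrier of 24.2 kcal/mol in the gas phase. The conductor-like model lowers the barrier by 6.7 kcal/mol in acetonitrile and lowers it by 3.6 kcal/mol in toluene. C2 keeps its methylthio group and its hydrogen through the step. SMD lowers the barrier by 7.7 kcal/mol in acetonitrile and lowers it by 3.9 kcal/mol in toluene. Between the conductor-like model and SMD the barrier differs most for acetonitrile: by 1.0 kcal/mol, SMD's being the lower. By charge is meant the IAO charge. The labelled atoms are the end carbon C2 and the middle carbon C8 of one ketene and the middle carbon C5 and the oxygen O9 of the other, where C2-C5 and C8-O9 form, C2-C8 drops to a single bond and C5-O9 drops to a single bond. At the transition state the labelled atoms bear about as much charge, signs aside, as at the reactant end of the path. Of every 100 steps computed alike whose labelled atoms bear about as much charge, signs aside, at the transition state, acetonitrile in the conductor-like model lowers the barrier in 51, leaves it about the same in 33 and raises it in 16: this step is one of the 51 with the lower barrier; in SMD acetonitrile lowers this step's barrier.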